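Question: how does the addition of `[H]/[N:9]=[C:1](\[CH3:7])O` to `[CH2:4]=[C:8](C)C`, giving `C=C(O)NC(C)(C)C`, run along its path, and how high is its barrier?

Start with the groups on the reacting atoms. In the alkene, C8 carries two methyl groups and is doubly bonded to the methylene end C4. In the other partner, N9 bears one hydrogen and is doubly bonded to C1. C1 carries a hydroxyl group and the methyl carbon C7, and H7 is one of the hydrogens on C7. The labelled reaction is `C[C:8](C)=[CH2:4].[H]/[N:9]=[C:1](/O)[CH3:7]>>C[C:8](C)([NH:9][C:1](O)=[CH2:7])[CH3:4]`. Two bonds form, C4-H7 and C8-N9. One bond breaks, C7-H7. As drawn, C1-C7 rises to a double bond, N9-C1 drops to a single bond, and C8-C4 drops to a single bond. The reacting atoms form a ring of six atoms at the transition state.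

What would one expect from the structures alone? The forecaster reasoned that no catalyst is at work and that the alkene carries no strongly polarising group. It reasoned further that N9 must bond to a carbon flanked by two methyl groups, and that the product with its hydroxyl-bearing double bond should offer scant driving force. The barrier was therefore expected to be very high. On timing, the forecaster argued that the lone pair on N9 is the natural nucleophile and that C8 should carry developing positive charge best. The forecaster pictured H7 still bound to C7 at the top, so C8-N9 was expected to change before C4-H7. All bond changes should run through the one ring in one stage, with a central transition state.

Now the calculation. On conventions, energies are given in electronic energy at B3LYP-D3(BJ)/def2-SVP in the gas phase, unless something else is named, and a barrier is counted from the complex of the two partners. Further, the charges are IAO charges and the bond orders are of Wiberg's kind, in the IAO basis.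

Look at the three bonds that form or break near the reactant end of the path: at 2% of the stretch of the path in which the bonds change the electronic energy at B3LYP-D3(BJ)/def2-SVP in the gas phase is 16.7 kcal/mol above the complex of the two partners, with C4-H7 at 1.97 Å (bond order 0.05), C8-N9 at 2.44 Å (0.05), C7-H7 at 1.11 Å (0.88).

Where does the top lie? The transition state comes at 38% of the stretch of the path in which the bonds change. The height of the path there is a barrier of 41.0 kcal/mol in electronic energy above the complex of the two partners at B3LYP-D3(BJ)/def2-SVP in the gas phase. Single points on the same geometries give a barrier of 47.9 kcal/mol in electronic energy above the complex of the two partners at ωB97M-V/def2-TZVP//B3LYP-D3(BJ)/def2-SVP in the gas phase. On that height, the blind forecast of 41.0 kcal/mol for the barrier in electronic energy above the complex of the two partners at B3LYP-D3(BJ)/def2-SVP in the gas phase is exactly the calculated value and counts as a hit. As to the place of the top, the blind forecast that the transition state would be central holds: judged by how far the bond changes have come, the transition state is central.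

Do the two new bonds stand equally at the top? By the bond orders, C4-H7 is further along than C8-N9 at the transition state. The midpoints of the changes can be named too: C4-H7 reaches half of its change at 36% of the stretch of the path in which the bonds change, and C8-N9 reaches half of its change at 47% of that stretch. Concerning the sequence over the whole path, the blind forecast that C8-N9 would change before C4-H7 along the path is one that the numbers lean against: they put C4-H7 ahead, though not by enough on every measure for a firm call.

Beyond the top, the thing to look at is the distance from N9 to C8 and where H7 now sits: at 76% of the stretch of the path in which the bonds change the electronic energy at B3LYP-D3(BJ)/def2-SVP in the gas phase is 25.9 kcal/mol above the complex of the two partners, with C4-H7 at 1.11 Å (bond order 0.87), C8-N9 at 1.89 Å (0.73), C7-H7 at 1.95 Å (0.06).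

The blind forecast that the path would run in one stage holds: the path runs in one stage.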